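Which bonds change in the reaction `C/[N:7]=[N+:3](\C)[N-:9]C(=O)C(F)(F)F.C1C[CH:5]=[CH:6]O1>>C[N:7]1[N:3](C)[N:9](C(=O)C(F)(F)F)[C@H:5]2CCO[C@@H:6]12`, and how high is its barrier?

Start with the groups on the reacting atoms. The open-chain reactant `C/[N:7]=[N+:3](\C)[N-:9]C(=O)C(F)(F)F` is a row of three nitrogens. The end atom N7 carries a methyl group and is joined to the central N3 by a double bond. N3 carries the second methyl group and a formal positive charge. The other end atom, N9, carries a formal negative charge and the trifluoroacetyl group, attached through its carbonyl carbon. The cyclic reactant `C1C[CH:5]=[CH:6]O1` is a five-membered ring with one oxygen and one double bond, C5-C6. C6 is bonded directly to the ring oxygen, and C5 is bonded to a ring methylene group. The two carbons of the double bond therefore have different neighbours, and the two ends of the nitrogen row carry different groups.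

The product `C[N:7]1[N:3](C)[N:9](C(=O)C(F)(F)F)[C@H:5]2CCO[C@@H:6]12` shows which end meets which carbon. N7, with its methyl group, is bonded to C6, the carbon bearing the oxygen, and N9, with its trifluoroacetyl group, is bonded to C5. Two bonds form, N7-C6 and N9-C5. N7-N3 drops to a single bond, and C6-C5 drops to a single bond. N3-N9 is drawn as a single bond on both sides. The product carries no formal charges. A new five-membered ring of N7, N3, N9, C5 and C6 shares the C5-C6 bond with the oxygen ring, and C5 and C6 are stereocentres, each bearing one hydrogen. At the transition state the reacting atoms form a ring of five atoms, and its shape is endo.

Now the height of the barrier for this step.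

Energies are electronic, at B3LYP-D3(BJ)/def2-SVP; the barrier is counted from the complex of the two partners; each number in a solvent rests on single points at the gas-phase geometries and is set against the gas phase; 0.5 kcal/mol or less counts as about the same.

The step has a barrier of 14.5 kcal/mol in the gas phase.

The conductor-like model raises the barrier by 1.0 kcal/mol in acetonitrile and raises it by 0.5 kcal/mol in toluene: the second counts as about the same as in the gas phase.

SMD raises the barrier by 1.1 kcal/mol in acetonitrile and raises it by 0.2 kcal/mol in toluene: the second counts as about the same as in the gas phase.

For each solvent the two continuum models, the conductor-like one and SMD, give barriers within 0.5 kcal/mol of each other.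

Charges are IAO charges.

The labelled atoms are the three nitrogens N7, N3 and N9 of the row and the two ring carbons C5 and C6; at them N7-C6 and N9-C5 form, and N7-N3 and C6-C5 each drop to a single bond.

The labelled atoms bear 0.30 e less charge, whatever its sign, at the transition state than at the reactant end of the path.

In every 100 steps computed alike whose labelled atoms bear over 0.10 e less charge, signs aside, at the transition state, acetonitrile in the conductor-like model lowers the barrier in 31, raises it in 34 and leaves it about the same in 35: this step belongs to the 34 with the higher barrier; in SMD acetonitrile raises this step's barrier.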